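Exam question: what happens, bond by bond, along the path of the reaction `CC1(C)C[CH:1]([S@:7](C)=[O:4])[CH2:8]1>>C[S:7][OH:4].CC1(C)C[CH:1]=[CH:8]1`?

H8-O4 has to form, and H8-C8 and C1-S7 have to break. The reactant `C[S@:7](=[O:4])[CH:1]1CC(C)(C)[CH2:8]1` holds a four-membered ring, with two methyl groups on one ring carbon and the sulfur substituent on the ring carbon across from it. S7 stands on C1 and carries a methyl group and O4. C8 is the ring neighbour of C1, a methylene carbon, and H8 is one of its two hydrogens. O4 takes up H8, and the fragment that leaves is `C[S:7][OH:4]`, with S7 between its methyl group and O4. The ring remains in `CC1(C)[CH:8]=[CH:1]C1`, where C8-C1 rises to a double bond, while S7-O4 drops to a single bond in the fragment that leaves. The step drawn here, read from left to right, is a sulfoxide syn elimination.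

Three things stay open: where on the path does the transition state lie, how high is the barrier, and do the bonds change together or one after the other?

For all that comes now, unless the sentence names something else, read every energy as electronic energy at B3LYP-D3(BJ)/def2-SVP in the gas phase and every barrier as measured from the minimum at the reactant end of the path. The bond orders are of Wiberg's kind, in the IAO basis.

The atoms to watch along the path are H8, C8, O4, C1 and S7. In the calculation, once 3% of the stretch of the path in which the bonds change lies behind, the electronic energy at B3LYP-D3(BJ)/def2-SVP in the gas phase has come to 6.3 kcal/mol above the minimum at the reactant end of the path; H8-O4 measures 2.00 Å (bond order 0.05), H8-C8 measures 1.10 Å (0.90), C1-S7 measures 2.01 Å (0.77).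

Where does the transition state lie? The transition state comes at 52% of the stretch of the path in which the bonds change. And how far have the three forming and breaking bonds come there? Early or late is judged here by the bond orders: on average the three forming and breaking bonds have come 55% of their way at the transition state (early under 40%, late over 60%), which makes it central; the place on the way, in per cent of the stretch, is a second measure.

Do H8-C8 and H8-O4 change together or one after the other? Along the path H8-C8 and H8-O4 change together. Where does each of these two bonds to H8 reach the midpoint of its change? H8-O4 has made half of its change by 52% of the stretch of the path in which the bonds change, and H8-C8 has made half of its change by 51% of that stretch. And how do H8-O4, H8-C8 and C1-S7 stand against one another at the transition state? H8-O4, H8-C8 and C1-S7 are about equally far along at the transition state.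

The same three bonds are the ones to read at the saddle point. There, once 52% of the stretch of the path in which the bonds change lies behind, the electronic energy at B3LYP-D3(BJ)/def2-SVP in the gas phase has come to 28.3 kcal/mol above the minimum at the reactant end of the path; H8-O4 measures 1.25 Å (bond order 0.44), H8-C8 measures 1.36 Å (0.44), C1-S7 measures 2.44 Å (0.38).

How high is the barrier? The calculation puts the climb at a barrier of 28.3 kcal/mol at B3LYP-D3(BJ)/def2-SVP in the gas phase, in electronic energy, above the minimum at the reactant end of the path. Beside it stands a barrier of 40.9 kcal/mol at ωB97M-V/def2-TZVP//B3LYP-D3(BJ)/def2-SVP in the gas phase, in electronic energy, above the minimum at the reactant end of the path.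

The path goes on beyond the point at 52% of the stretch of the path in which the bonds change: the energy there is still 17.4 kcal/mol above the minimum at the product end of the path. The step as a whole has a reaction energy of 10.9 kcal/mol at B3LYP-D3(BJ)/def2-SVP in the gas phase, in electronic energy, between the minima at the two ends of the path. Oxidised sulfur needs a larger basis than def2-SVP. On the same geometries the more reliable ωB97M-V/def2-TZVP gives this step a reaction energy of +20.3 kcal/mol.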